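`CC(=O)[N-:3]/[N+:6](C)=[N:7]/C.c1coc([C:8]#[CH:9])c1`

Which bonds change when this azimine meets this alkyne, what does each reacting atom carry, and how high is the barrier of the step?

An acetyl group sits on N3, which is an end atom of the chain of three nitrogens and is drawn with a formal negative charge. A methyl group sits on the central atom N6, which is drawn with a formal positive charge. A second methyl group sits on the other end atom, N7, which is drawn with a double bond to N6. The alkyne carries a furan ring on C8, attached through the ring carbon next to the ring oxygen, and a hydrogen on its terminal carbon C9. The step as drawn is `CC(=O)[N-:3]/[N+:6](C)=[N:7]/C.c1coc([C:8]#[CH:9])c1>>CC(=O)[N:3]1[N:6](C)[N:7](C)[CH:9]=[C:8]1c1ccco1`. The step drawn here, read from left to right, is a 1,3-dipolar cycloaddition of an azimine to an alkyne.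

The two end atoms of the nitrogen chain are the atoms that meet the alkyne. The methyl-bearing end N7 meets the terminal carbon, and the new bond N7-C9 forms. The acetyl-bearing end N3 meets the furan-bearing carbon, and the new bond N3-C8 forms. N7-N6 drops to a single bond, and the triple bond C9-C8 becomes a double bond. N6-N3 is drawn single on both sides. At the saddle point the reacting atoms N3, N6, N7, C9 and C8 form a ring of five atoms.

The product has a new five-membered ring of three nitrogens and two carbons, with one carbon-carbon double bond. Its three ring nitrogens are drawn neutral, each with three single bonds, and C9 keeps its hydrogen.

Counted from the separated molecules: electronic energies, gas phase, geometries from B3LYP-D3(BJ)/def2-SVP throughout. This step's barrier is 12.1 kcal/mol at M06-2X/def2-TZVP and 10.9 kcal/mol at ωB97M-V/def2-TZVP: it moves by -1.2 kcal/mol. Over 255 steps of the class, computed alike, that change has a median of -0.9 kcal/mol; its middle eight tenths run from -1.7 kcal/mol to -0.2 kcal/mol: this step lies inside that span. What to allow for on a next step of this class computed alike: 0.8 kcal/mol around the barrier at M06-2X/def2-TZVP with the class's median added, as in eight of ten or more of these steps. For this step the sum is 11.2 kcal/mol and the barrier at ωB97M-V/def2-TZVP 10.9 kcal/mol: 0.3 kcal/mol apart, within the allowance.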